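Of the bonds in `COC(=O)[C:5]1=[C:7](c2cc(F)cc(F)c2)[C@H:8]2O[C@@H:9]1[CH:2]=[CH:1]2>>COC(=O)[C:5]#[C:7]c1cc(F)cc(F)c1.o1[cH:8][cH:1][cH:2][cH:9]1`, C8-C7 and C9-C5 have to be broken, while C8-C1, C2-C9 and C5-C7 each have to take on a further bond. As drawn, from left to right, this step is a retro-Diels-Alder loss of an alkyne from a 7-oxanorbornadiene to a furan. The reactant has a bicyclic skeleton: a six-membered carbon ring of C5, C7, C8, C1, C2 and C9, spanned by an oxygen atom that bridges C8 and C9. This bridge divides the skeleton into two five-membered rings that share the oxygen, one running through C8, C7, C5 and C9, the other through C8, C1, C2 and C9. The skeleton holds two carbon-carbon double bonds, one between C5 and C7 and one between C1 and C2. C5 bears a methyl ester group, and C7 bears a phenyl ring with fluorine atoms at both meta positions; neither of these two atoms carries hydrogen. C8 and C9 are the bridgeheads, each bonded to the bridging oxygen and carrying one hydrogen atom. C1 and C2 carry one hydrogen atom each and no other substituent. Breaking C8-C7 and C9-C5 separates the skeleton into two molecules. One holds C5 and C7: C5-C7 rises to a triple bond, and the new alkyne carries the ester group on C5 and the aryl ring on C7. The other is a five-membered ring of C8, C1, C2, C9 and the oxygen: C8-C1 and C2-C9 rise to double bonds, C1-C2 drops to a single bond, and each of the four carbons keeps its one hydrogen atom. On geometries from B3LYP-D3(BJ)/def2-SVP throughout: electronic energies in the gas phase, with barriers from the reactant at its lowest located minimum. The barrier of this step: 35.9 kcal/mol at B3LYP-D3(BJ)/def2-SVP; 41.4 kcal/mol at ωB97M-V/def2-TZVP; the move, +5.5 kcal/mol. The class's own record, 153 steps computed alike: a median move of +5.4 kcal/mol, eight of ten from +3.9 kcal/mol to +7.1 kcal/mol: this step lies inside that span. The barrier at B3LYP-D3(BJ)/def2-SVP with the class's median added came within 1.7 kcal/mol of the barrier at ωB97M-V/def2-TZVP in eight of ten or more of these steps: allow for as much on a next step of the class. Held against this step: the sum, 41.3 kcal/mol, lies 0.1 kcal/mol from the barrier at ωB97M-V/def2-TZVP, 41.4 kcal/mol: inside the allowance.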